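The bonds to be made and broken are read from the labels of the drawn step, `[CH2:1]=[N+:6]=[N-:4].FC(F)(F)Oc1ccc([C:3]#[N:9])cc1>>FC(F)(F)Oc1ccc([C:3]2=[N:9][N:4]=[N:6][CH2:1]2)cc1`. The step drawn here, read from left to right, is a 1,3-dipolar cycloaddition of a diazo compound to a cyano group. The left side holds two separate molecules. The first, `[CH2:1]=[N+:6]=[N-:4]`, is diazomethane, a chain of three heavy atoms with a methylene end at C1, a positive formal charge on the middle atom N6 and a negative formal charge on the terminal atom N4. The second, `[N:9]#[C:3]c1ccc(OC(F)(F)F)cc1`, is a benzene ring with two groups para to each other: the cyano group, with C3 triple-bonded to N9, and a trifluoromethoxy group, attached through its oxygen. The right side holds one molecule, `FC(F)(F)Oc1ccc([C:3]2=[N:9][N:4]=[N:6][CH2:1]2)cc1`, a five-membered ring whose atoms, read round from C1, are C3, N9, N4 and N6. Two bonds form. C1-C3 joins the methylene end of the diazo compound to the cyano carbon, and N4-N9 joins its terminal nitrogen to the cyano nitrogen. No bond breaks outright, and no atom is lost from either molecule. C1-N6 drops to a single bond, and C3-N9, triple on the left, drops to a double bond. The drawn product has no formal charge on N6 or N4, and its three ring nitrogens bear no hydrogen. On the right, C1 is the ring's methylene carbon and C3 carries the aryl ring. Throughout this class two molecules become one; each reaction energy is the difference between the separate, relaxed molecules of the two sides: what the product side has, less what the reactant side has; the geometries, the harmonic frequencies and the energies all come from one level, B3LYP-D3(BJ)/def2-SVP in the gas phase; free energies are for ideal gases at 298.15 K, each species at 1 atm. For this step the calculation gives a reaction energy of -14.4 kcal/mol in electronic energy and of 2.8 kcal/mol in free energy: its correction is +17.2 kcal/mol. By itself the entropy term is +14.2 kcal/mol: of two molecules' translation and rotation only one molecule's is left in the product; the remaining +3.0 kcal/mol of the correction comes from zero-point energy and thermal enthalpy. Taking every class together, over 22,021 computed steps in which two molecules become one, none larger than 28 non-hydrogen atoms, +18.1 kcal/mol is the median correction, and from +16.1 kcal/mol to +19.7 kcal/mol lie four in five; a step of an unknown class can go by this: add 18.1 kcal/mol to its electronic reaction energy, give or take 2.0 kcal/mol. That count is mostly of cycloadditions, though, and a whole class of any kind can lie outside its margin, often at about 15 kcal/mol. Among 63 counted steps of this class the median correction is +17.2 kcal/mol; +15.9 kcal/mol to +17.8 kcal/mol holds four in five; this step lies inside that range. The class's rule gives a further step's reaction energy in free energy as its electronic reaction energy plus 17.2 kcal/mol, give or take 1.3 kcal/mol, that range's farthest reach from its median; such a margin covers the correction alone and says nothing of how accurate either reaction energy is. Here the rule by the count of molecules yields 3.7 kcal/mol and the calculation 2.8 kcal/mol: a gap of 0.9 kcal/mol, inside that rule's margin of 2.0 kcal/mol. With the class's median, -14.4 kcal/mol plus 17.2 kcal/mol, the estimate for this step, 2.8 kcal/mol, meets the computed value to the tenth; on this step the class's rule is the closer of the two.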